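`C[C@@:9]1(c2cc(F)cc(F)c2)[CH2:5][C:7](=O)[O:6]1`

A methyl group and a difluorophenyl group, with fluorine at both positions meta to C9, sit on C9 in `C[C@@:9]1(c2cc(F)cc(F)c2)[CH2:5][C:7](=O)[O:6]1>>C[C:9](c1cc(F)cc(F)c1)=[CH2:5].O=[C:7]=[O:6]`. As drawn, from left to right, this step is a loss of carbon dioxide from a beta-lactone ([2+2] cycloreversion to an alkene). The reactant holds a four-membered ring of C9, C5, C7 and O6. C9 is its stereocentre and carries the ring oxygen O6, and its other ring neighbour, C5, is a methylene carbon with two hydrogens. C7 is the carbonyl carbon of the lactone: it bears a doubly bonded oxygen, a single bond to O6 and a bond to C5, and it has no hydrogen. Two bonds of the ring break, C5-C7 and C9-O6. C5-C9 rises to a double bond, which gives an alkene with a methylene end at C5. O6-C7 rises to a double bond, and C7 leaves with its two oxygen atoms as carbon dioxide. C9 carries the double bond in the alkene and is no stereocentre there. All barriers rest on electronic energies from B3LYP-D3(BJ)/def2-SVP; no structure was relaxed in a solvent model: each such model acts on the gas-phase geometries as they are; each barrier stands above the reactant at its lowest located minimum. In the gas phase this step's barrier is 32.5 kcal/mol; in a conductor-like polarizable continuum model of acetonitrile it is 26.7 kcal/mol, and the shift is -5.8 kcal/mol. Looking at all 172 counted steps of this class, the shifts centre on a median of -4.1 kcal/mol, with eight of ten inside -6.8 kcal/mol to -0.6 kcal/mol; this step, itself counted, lies within that span. When a further step of the class is taken up, the class's rule gives that step's barrier in the conductor-like model of acetonitrile as the one in the gas phase less 4.1 kcal/mol; the margin on that is 3.5 kcal/mol, the span's greatest distance from the median; the margin speaks of the shift alone and leaves open whether the continuum model is right; at 3.5 kcal/mol the margin is over half of the median's 4.1 kcal/mol: the rule says which way the barrier shifts rather than how far. This step's barrier by the rule is 32.5 kcal/mol less 4.1 kcal/mol, which is 28.4 kcal/mol, while the conductor-like model of acetonitrile gives 26.7 kcal/mol, and that leaves 1.7 kcal/mol, inside the margin; had nothing been taken off, 5.8 kcal/mol would lie between the two.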